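Put yourself in front of the two molecules with nothing but the drawings. The forecaster thought at once of a ring closure in which both new bonds would form in a single event, though to unequal extents. You can check the connectivity yourself: partner A is `[CH2-:4]/[N+:9](C)=[CH:6]/C#N`, which bears C4, C6 and N9, and partner B is `[CH:5]#[C:1][Si](C)(C)C`, which bears C1 and C5. C4 is a methylene end next to the positively charged N9, and C6, on the other side of N9, carries the cyano group. In the alkyne, C5 carries only a hydrogen, and C1 carries the trimethylsilyl group. The product `C[N:9]1[CH2:4][CH:5]=[C:1]([Si](C)(C)C)[C@H:6]1C#N` is a five-membered ring, so two new bonds are needed. C6-C1 forms, and C4-C5 forms.

What did the forecaster make of the two ends of the ylide? It reasoned that the methylene end would hold the greater electron density and would be the stronger nucleophile. It thought the cyano group would spread out the charge on the neighbouring carbon, so that this end should attack less eagerly. On the alkyne, the forecaster judged the hydrogen-bearing carbon to be the more accessible one. The forecaster concluded that the bond between the methylene end and that open carbon should be the shorter of the two at the saddle point, and that the bond to the silyl-bearing carbon should be clearly longer.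

And the height of the climb? The forecaster argued that the alkyne would lack any group to sharpen its appetite for electrons, so the orbital match would be weaker. It therefore expected a middling barrier when counted from the encounter complex. The forecaster also reasoned that the ylide would be a reactive species and that ring formation should release a good deal of energy, so the saddle point should come early, with both new bonds still long.

Now turn to the calculation, beginning with geometry. Where do the two carbon pairs stand at the saddle point? The optimised structure has C6-C1 measuring 2.65 Å at the transition state. On this distance, the forecast of 2.50 Å for C6-C1 was 0.15 Å too short, which counts as a hit. The other pair shows C4-C5 measuring 2.29 Å. The forecast of 2.22 Å for C4-C5 was 0.07 Å too short, which counts as a hit.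

How far has the bonding itself come? You need a convention before reading such figures: by bond order is meant the Wiberg bond order in the IAO basis, by charge the IAO charge, at B3LYP-D3(BJ)/def2-SVP. With that settled, C6-C1 has covered 18% of the way to its product bond order at the transition state, and C4-C5 has covered 27% of the way to its product bond order. The alkyne bond keeps a bond order of 2.62 for C1-C5. Taking both new bonds at once, on average the two forming bonds stand at 23% of their change in bond order. As to the position of the saddle point, the blind forecast that the transition state would be early holds: the transition state is early.

Last comes the energy, and again a convention is stated once: barriers are counted from the complex of the two partners; unless something else is named they are given in electronic energy, in the gas phase, at ωB97M-V/def2-TZVP//B3LYP-D3(BJ)/def2-SVP. How high is the climb? The calculation finds a barrier in electronic energy above the complex of the two partners at ωB97M-V/def2-TZVP//B3LYP-D3(BJ)/def2-SVP in the gas phase that comes to 6.1 kcal/mol. For this height, the blind forecast of 16.0 kcal/mol for the barrier in electronic energy above the complex of the two partners at ωB97M-V/def2-TZVP//B3LYP-D3(BJ)/def2-SVP in the gas phase was 9.9 kcal/mol too high.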